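The forecaster pictured a single cyclic shift in which sulfur would reach across to the far alkyne carbon as the carbon-oxygen bond let go.

What do the structures themselves show? The reactant `C[S:9][O:7][CH2:3][C:2]#[C:5]c1cccc(C#N)c1` has a methyl group and O7 on S9. O7 is bonded to the methylene carbon C3, C3 is bonded to C2, and C2 is joined to C5 by a triple bond. C5 carries the aryl ring with its cyano group. In the product `[CH2:3]=[C:2]=[C:5](c1cccc(C#N)c1)[S@:9](C)=[O:7]`, S9 is bonded to O7 and to C5, and C5, C2 and C3 make up a cumulated chain. C5-S9 forms and C3-O7 breaks, with S9, O7, C3, C2 and C5 as the ring of five reacting atoms at the transition state.

What should the shift cost, and where should its saddle point lie? The forecaster reasoned that the sulfur lone pair should attack C5. It reasoned that a weak sulfur-oxygen single bond should give way to a strong sulfur-oxygen double bond, so the step should run clearly downhill. The forecaster inferred a figure for the barrier from that downhill picture. It reasoned that such a step should reach its transition state early. The forecaster expected C3-O7 to be stretched only moderately at that point, and it expected sulfur to be just beginning to engage C5.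

What does the path look like? Along the path the bonds change in one stage. The optimised transition state carries a single imaginary frequency of 341i cm-1.

How long are the two bonds there? The bond that breaks has C3-O7 at 1.43 Å at the reactant end of the path, against C3-O7 at 1.85 Å at the transition state. The forecast of 1.95 Å for C3-O7 is 0.10 Å longer than the calculated value and counts as a hit.

The new bond comes next. The calculation has C5-S9 at 1.87 Å at the product end of the path, against C5-S9 at 2.25 Å at the transition state. For this distance, the forecast of 2.45 Å for C5-S9 is 0.20 Å longer than the calculated value.

How high is the climb? What follows is electronic energy at ωB97M-V/def2-TZVP on geometries from B3LYP-D3(BJ)/def2-SVP in the gas phase wherever nothing else is named, with each barrier counted from the reactant at its lowest located minimum. The overall step carries a reaction energy in electronic energy between the separate, relaxed molecules of the two sides at ωB97M-V/def2-TZVP//B3LYP-D3(BJ)/def2-SVP in the gas phase that comes to -3.0 kcal/mol. Does a surrounding medium shift the height of the saddle point? Going from the gas phase to the SMD (solvation model based on density) continuum model of acetonitrile at B3LYP-D3(BJ)/def2-SVP, in electronic energy, moves the barrier, counted from the reactant at its lowest located minimum, by 0.2 kcal/mol, which counts as about the same. Likewise, going from the gas phase to the SMD (solvation model based on density) continuum model of toluene at B3LYP-D3(BJ)/def2-SVP, in electronic energy, moves the barrier, counted from the reactant at its lowest located minimum, by 0.5 kcal/mol, which counts as about the same. The choice of method remains to be looked at. With the saddle point and the minima on both sides kept as optimised at B3LYP-D3(BJ)/def2-SVP, the barrier in electronic energy above the reactant at its lowest located minimum in the gas phase comes to 21.2 kcal/mol at B3LYP-D3(BJ)/def2-SVP, 23.1 kcal/mol at B3LYP/6-31G(d), 15.8 kcal/mol at B3LYP-D3(BJ)/def2-TZVP, 27.0 kcal/mol at ωB97X-D/def2-SVP and 21.4 kcal/mol at ωB97M-V/def2-TZVP. The blind forecast of 19.0 kcal/mol for the barrier in electronic energy above the reactant at its lowest located minimum at ωB97M-V/def2-TZVP//B3LYP-D3(BJ)/def2-SVP in the gas phase lies 2.4 kcal/mol under the calculated value.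

How far have the bonds come at the saddle point? By bond order is meant the Wiberg bond order in the IAO basis, by charge the IAO charge, at B3LYP-D3(BJ)/def2-SVP. The calculation has a bond order of 0.44 for C5-S9 at the transition state and a bond order of 0.50 for C3-O7. The remaining bonds of the reacting ring carry a bond order of 1.41 for C2-C3, a bond order of 1.11 for O7-S9 and a bond order of 2.20 for C5-C2. O7 carries -0.49 e on O7 at the reactant end of the path and then -0.64 e on O7 at the transition state. Over the same stretch of path, S9 carries 0.33 e on S9 at the reactant end of the path and then 0.71 e on S9 at the transition state. C3-O7 makes up 87% of the stretching of the two forming and breaking bonds in the imaginary mode, and C5-S9 makes up 13% of the stretching of the two forming and breaking bonds in the imaginary mode. C5-S9 has covered 56% of the way to its product bond order at the transition state, and C3-O7 has covered 48% of the way to its product bond order. The two forming and breaking bonds have made 52% of their change in bond order on average, with a synchronicity of 0.92 at the transition state. As to where the saddle point lies, the blind forecast that the transition state would be early does not hold: the saddle point is central.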